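`Br[C:4]([CH:6]=[CH2:2])=[CH2:7].CN(C)C(=O)C[CH:1]=[O:5]`

The ring to keep in view is the one the six reacting atoms make at the saddle point, C2, C1, O5, C7, C4 and C6, in this step: `Br[C:4]([CH:6]=[CH2:2])=[CH2:7].CN(C)C(=O)C[CH:1]=[O:5]>>CN(C)C(=O)C[C@H:1]1[CH2:2][CH:6]=[C:4](Br)[CH2:7][O:5]1`. As drawn, from left to right, this step is a hetero-Diels-Alder reaction of a diene with a heterodienophile. The shape of that saddle point is exo.

Reading the structures: the diene `[CH2:2]=[CH:6][C:4](=[CH2:7])Br` carries bromine on C4 and has methylene ends at C2 and C7. The heterodienophile `CN(C)C(=O)C[CH:1]=[O:5]` brings its carbon-oxygen double bond, C1 and O5, with the dimethylamide group on the methylene next to C1. C2-C1 forms and C7-O5 forms, which closes a six-membered ring in the drawn product. C6-C4 rises to a double bond. C2-C6 drops to a single bond, C4-C7 drops to a single bond, and C1-O5 drops to a single bond.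

The saddle point and the minima on both sides were optimised at B3LYP-D3(BJ)/def2-SVP, and every other level below is a single point on those structures. How high is the barrier there, what does the reaction energy come to, and how far does each number differ from level to level?

Here the level is B3LYP-D3(BJ)/def2-SVP in the gas phase, energies are told in electronic energy and a barrier is measured from the separated molecules, save where something else is named. The calculation gives a 22.1 kcal/mol barrier in electronic energy above the separated molecules at B3LYP-D3(BJ)/def2-SVP in the gas phase. For the whole step it has a -29.8 kcal/mol reaction energy in electronic energy between the separate, relaxed molecules of the two sides at B3LYP-D3(BJ)/def2-SVP in the gas phase.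

Now the same functional on another basis set. Here the step has a 20.9 kcal/mol barrier in electronic energy above the separated molecules at B3LYP-D3(BJ)/6-31G(d)//B3LYP-D3(BJ)/def2-SVP in the gas phase. Beside it stands a -29.6 kcal/mol reaction energy in electronic energy between the separate, relaxed molecules of the two sides at B3LYP-D3(BJ)/6-31G(d)//B3LYP-D3(BJ)/def2-SVP in the gas phase. From B3LYP-D3(BJ)/def2-SVP to B3LYP-D3(BJ)/6-31G(d)//B3LYP-D3(BJ)/def2-SVP the barrier, counted from the separated molecules, falls by 1.2 kcal/mol; both barriers are in electronic energy in the gas phase.

The next level changes functional and basis set in one go. Its result for the step is a 22.8 kcal/mol barrier in electronic energy above the separated molecules at PBE0-D3(BJ)/def2-TZVP//B3LYP-D3(BJ)/def2-SVP in the gas phase. The two sides of the reaction are separated by a -32.2 kcal/mol reaction energy in electronic energy between the separate, relaxed molecules of the two sides at PBE0-D3(BJ)/def2-TZVP//B3LYP-D3(BJ)/def2-SVP in the gas phase. From B3LYP-D3(BJ)/def2-SVP to PBE0-D3(BJ)/def2-TZVP//B3LYP-D3(BJ)/def2-SVP the barrier, counted from the separated molecules, moves by 0.7 kcal/mol: the two values count as about the same; both barriers are in electronic energy in the gas phase.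

Another functional on that basis set comes next. Note down a 28.1 kcal/mol barrier in electronic energy above the separated molecules at M06-2X/def2-TZVP//B3LYP-D3(BJ)/def2-SVP in the gas phase. Its partner entry is a -29.6 kcal/mol reaction energy in electronic energy between the separate, relaxed molecules of the two sides at M06-2X/def2-TZVP//B3LYP-D3(BJ)/def2-SVP in the gas phase. From B3LYP-D3(BJ)/def2-SVP to M06-2X/def2-TZVP//B3LYP-D3(BJ)/def2-SVP the barrier, counted from the separated molecules, rises by 6.0 kcal/mol; both barriers are in electronic energy in the gas phase.

Last, a different functional back on the basis set of the optimisation. This one assigns the step a 25.4 kcal/mol barrier in electronic energy above the separated molecules at ωB97X-D/def2-SVP//B3LYP-D3(BJ)/def2-SVP in the gas phase. With it goes a -35.5 kcal/mol reaction energy in electronic energy between the separate, relaxed molecules of the two sides at ωB97X-D/def2-SVP//B3LYP-D3(BJ)/def2-SVP in the gas phase. From B3LYP-D3(BJ)/def2-SVP to ωB97X-D/def2-SVP//B3LYP-D3(BJ)/def2-SVP the barrier, counted from the separated molecules, rises by 3.3 kcal/mol; both barriers are in electronic energy in the gas phase.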